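`C1COC(/[CH:5]=[S+:6]/[O-:4])O1.CC(C)(C)[C:1]#[CH:2]`

All right, let us look at what sits on the reacting atoms. In the sulfine, C5 carries one hydrogen and a five-membered ring holding two oxygen atoms. C5 is double-bonded to S6, and S6 carries O4, with the formal positive charge on S6 and the negative one on O4. On the alkyne, C1 bears a tert-butyl group and C2 bears a hydrogen. Written out with labels, the step is `C1COC(/[CH:5]=[S+:6]/[O-:4])O1.CC(C)(C)[C:1]#[CH:2]>>CC(C)(C)[C:1]1=[CH:2][O:4][S:6][C@@H:5]1C1OCCO1`. The step drawn here, read from left to right, is a 1,3-dipolar cycloaddition of a sulfine (a thiocarbonyl oxide) to an alkyne. So C5-C1 and O4-C2 form, and a new ring closes through C1, C2, O4, S6 and C5. C5-S6 drops to a single bond, and C1-C2 goes from triple to double.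

What should we make of this from the structures alone? The forecaster judged the sulfine a rather poor dipole. It reasoned that the charge separation would make it reactive but poorly stabilised. The forecaster assumed no help from the alkyne, a plain hydrocarbon with no activating group. It expected the forming C5-C1 bond to bring two substituted centres into contact, and that contact should push the barrier up. The forecaster judged the electronic pairing reasonable, with the oxygen end attacking C2 and the carbon end bonding to C1. It concluded that the step should be feasible but slow. The forecaster reasoned that two new sigma bonds gained for two pi bonds should pay well. It expected the loss of the charge separation to help as well. It expected the weak sulfur-oxygen bond in the ring and the neighbouring substituents to hold the gain back.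

First, one convention: what follows is electronic energy at ωB97M-V/def2-TZVP on geometries from B3LYP-D3(BJ)/def2-SVP in the gas phase wherever nothing else is named, with each barrier counted from the separated molecules. For this step the calculation arrives at a barrier in electronic energy above the separated molecules at ωB97M-V/def2-TZVP//B3LYP-D3(BJ)/def2-SVP in the gas phase that comes to 25.1 kcal/mol. The blind forecast of 24.0 kcal/mol for the barrier in electronic energy above the separated molecules at ωB97M-V/def2-TZVP//B3LYP-D3(BJ)/def2-SVP in the gas phase was 1.1 kcal/mol too low, which counts as a hit.

Now we move our zero to the complex that the two partners form. The climb from there comes to a barrier in electronic energy above the complex of the two partners at ωB97M-V/def2-TZVP//B3LYP-D3(BJ)/def2-SVP in the gas phase that comes to 29.9 kcal/mol. How far apart do the two zeros lie on the method that made the geometries? Counted from the complex of the two partners the barrier in electronic energy at B3LYP-D3(BJ)/def2-SVP in the gas phase is 7.7 kcal/mol higher than counted from the separated molecules. One caution: in a basis of this size each partner borrows the other's basis functions once the two are close, which lowers the complex and the transition state by a few kcal/mol against the separated molecules (basis-set superposition).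

Now we hold the geometries fixed and change only the method. Side by side, on the geometries optimised at B3LYP-D3(BJ)/def2-SVP, the saddle point's and those of the minima on both sides, the barrier in electronic energy above the separated molecules in the gas phase comes to 13.5 kcal/mol at B3LYP-D3(BJ)/def2-SVP, 20.3 kcal/mol at M06-2X/6-311+G(d,p), 18.6 kcal/mol at ωB97X-D/def2-SVP, 27.3 kcal/mol at ωB97X-D/def2-TZVP and 25.1 kcal/mol at ωB97M-V/def2-TZVP. We can write each of these as a shift away from the geometry's own method. Going from B3LYP-D3(BJ)/def2-SVP to M06-2X/6-311+G(d,p)//B3LYP-D3(BJ)/def2-SVP, in electronic energy in the gas phase, raises the barrier, counted from the separated molecules, by 6.9 kcal/mol. Next on the board, going from B3LYP-D3(BJ)/def2-SVP to ωB97X-D/def2-SVP//B3LYP-D3(BJ)/def2-SVP, in electronic energy in the gas phase, raises the barrier, counted from the separated molecules, by 5.1 kcal/mol. Last on the board, going from B3LYP-D3(BJ)/def2-SVP to ωB97X-D/def2-TZVP//B3LYP-D3(BJ)/def2-SVP, in electronic energy in the gas phase, raises the barrier, counted from the separated molecules, by 13.8 kcal/mol.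

Where does the step lead? The step delivers a -53.0 kcal/mol reaction energy in electronic energy between the separate, relaxed molecules of the two sides at ωB97M-V/def2-TZVP//B3LYP-D3(BJ)/def2-SVP in the gas phase. The blind forecast of -33.0 kcal/mol for the reaction energy in electronic energy between the separate, relaxed molecules of the two sides at ωB97M-V/def2-TZVP//B3LYP-D3(BJ)/def2-SVP in the gas phase was 20.0 kcal/mol too high. The path itself has a -48.2 kcal/mol reaction energy in electronic energy between the minima at the two ends of the path at ωB97M-V/def2-TZVP//B3LYP-D3(BJ)/def2-SVP in the gas phase. The geometry's own method gives a -58.7 kcal/mol reaction energy in electronic energy between the minima at the two ends of the path at B3LYP-D3(BJ)/def2-SVP in the gas phase.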